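Start with the drawing, and look at what sits on the reacting atoms: `CCC[C:9](=[C:5]=[O:3])[C:8](C)=[O:1].FC(F)(F)[CH:4]=[O:10]>>CCC[C:9]1=[C:8](C)[O:1][C@@H:4](C(F)(F)F)[O:10][C:5]1=[O:3]`. On the left you have two molecules. The first, `CCC[C:9](=[C:5]=[O:3])[C:8](C)=[O:1]`, carries a propyl group on C9, and C9 is doubly bonded to C5, which is doubly bonded to O3. Beside C9 stands C8, with a methyl group and a double bond to O1. And the second molecule? It is trifluoroacetaldehyde, `[O:10]=[CH:4]C(F)(F)F`: C4 carries one hydrogen and a trifluoromethyl group, and it is doubly bonded to O10.

As drawn, from left to right, this step is a [4+2] cycloaddition of an alpha-oxoketene with a carbonyl compound to a 1,3-dioxin-4-one.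

What do you find on the right? One molecule, `CCC[C:9]1=[C:8](C)[O:1][C@@H:4](C(F)(F)F)[O:10][C:5]1=[O:3]`, built on a ring of six atoms. Read round it and you pass C9, C8, O1, C4, O10 and C5, and then you are back at C9. Which bonds are new? O1-C4 forms, and C5-O10 forms, and each joins an oxygen to a carbon. Which bonds are gone? No pair of bonded atoms comes apart, but three double bonds are lost as double bonds: O1-C8 drops to a single bond, C4-O10 drops to a single bond, and C9-C5 drops to a single bond. C8-C9 rises to a double bond. What sits at the reacting atoms now? C4 stands between two ring oxygens, with its hydrogen and its trifluoromethyl group, and it is drawn as a stereocentre of one definite configuration. C5 is a ring carbonyl carbon bonded to O10.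

The comparison is of electronic energies in the gas phase; the geometries come from B3LYP-D3(BJ)/def2-SVP and stay the same at both levels; a reaction energy is the difference between the separate, relaxed molecules of the two sides.

At B3LYP-D3(BJ)/def2-SVP this step's reaction energy is -36.2 kcal/mol; at B3LYP-D3(BJ)/def2-TZVP it is -27.2 kcal/mol: the reaction energy shifts by +9.0 kcal/mol.

For this class (473 counted steps), shifts run from +6.4 kcal/mol to +9.2 kcal/mol in eight cases of ten, with a median of +7.6 kcal/mol; this step, one of those counted, lies inside that span.

For a further step in this class, its reaction energy at B3LYP-D3(BJ)/def2-SVP plus 7.6 kcal/mol stands for the one at B3LYP-D3(BJ)/def2-TZVP, usually to within 1.6 kcal/mol (how far that span reaches from its median); such a margin covers the move from one level to the other and says nothing of the error left at the second.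

On this step: -36.2 kcal/mol plus 7.6 kcal/mol gives -28.6 kcal/mol, against -27.2 kcal/mol at B3LYP-D3(BJ)/def2-TZVP; the difference, 1.4 kcal/mol, is inside the margin.

How often such an estimate holds was counted on some computed cases of the class; for further cases it may hold less often.

For steps of this kind the more reliable ωB97M-V/def2-TZVP puts the reaction energy about 6 kcal/mol lower than B3LYP-D3(BJ)/def2-TZVP does, which would make it about -33 kcal/mol for this step.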